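`CCC[C:3]#[N+:1][S-:8].c1coc([CH:7]=[CH2:4])n1`

Start with the two drawings. The dipole is the same in both reactions, `CCC[C:3]#[N+:1][S-:8]`: a propyl group on C3, then N1, then S8, with the formal plus on N1 and the formal minus on S8. Its partner carries a vinyl group whose inner carbon is C7 and whose bare methylene end is C4. Two bonds form, C3-C7 and S8-C4. The product `CCC[C:3]1=[N:1][S:8][CH2:4][C@H:7]1c1ncco1` is drawn with a five-membered ring.

The one change sits directly on a reacting atom, C7: an oxazol-2-yl ring in `C=Cc1ncco1`, a methylthio group in `C=CSC`.

The forecaster reasoned that the dipole would act as an electron donor, so that the barrier should fall as the alkene becomes a better acceptor. The forecaster thought that the methylthio group would feed electrons into the alkene and that C4 would then be a poor match for S8. The oxazol-2-yl ring was thought to pull electrons out of the vinyl group and to spread the developing character at C7. The forecaster concluded that the oxazol-2-yl member would have the lower barrier and guessed a size for the gap.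

The level is ωB97M-V/def2-TZVP//B3LYP-D3(BJ)/def2-SVP in the gas phase and the energies are given in electronic energy, unless something else is named; a barrier is counted from the separated molecules. Now the order of the two barriers. The blind forecast that the oxazol-2-yl member would have the lower barrier holds: the barrier in electronic energy above the separated molecules at ωB97M-V/def2-TZVP//B3LYP-D3(BJ)/def2-SVP in the gas phase for the methylthio member, 10.9 kcal/mol, is higher than that for the oxazol-2-yl member, 4.4 kcal/mol. Set side by side, the barrier in electronic energy above the separated molecules at ωB97M-V/def2-TZVP//B3LYP-D3(BJ)/def2-SVP in the gas phase of the oxazol-2-yl member lies 6.5 kcal/mol below that of the methylthio member. On the size of that gap, the blind forecast of 3.0 kcal/mol for the gap by which the oxazol-2-yl member would lie below the other, both barriers taken in electronic energy above the separated molecules at ωB97M-V/def2-TZVP//B3LYP-D3(BJ)/def2-SVP in the gas phase, came out 3.5 kcal/mol too small. Beside these stands a second pair of barriers: the barrier in electronic energy above the separated molecules at B3LYP-D3(BJ)/def2-SVP in the gas phase for the oxazol-2-yl member, 0.0 kcal/mol, is lower than that for the methylthio member, 5.6 kcal/mol.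

The transition states come next. The bond that touches the changed carbon is C3-C7. C3-C7 at the transition state of the oxazol-2-yl member, 2.28 Å, is longer than that bond at the transition state of the methylthio member, 2.22 Å. At the methylene end, S8-C4 at the transition state of the oxazol-2-yl member, 2.55 Å, is shorter than that bond at the transition state of the methylthio member, 2.67 Å.

For how far each bond has come, the bond orders are of Wiberg's kind, in the IAO basis, at B3LYP-D3(BJ)/def2-SVP. At the transition state of the methylthio member, C3-C7 and S8-C4 are about equally far along. The two members are about the same in the share of its change in bond order that C3-C7 has made and the share of its change in bond order that S8-C4 has made, all at the transition state. The transition state is early in both members.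

Both steps end at the closed ring, where the reaction energy in electronic energy between the separate, relaxed molecules of the two sides at ωB97M-V/def2-TZVP//B3LYP-D3(BJ)/def2-SVP in the gas phase for the methylthio member, -48.8 kcal/mol, and that for the oxazol-2-yl member, -48.2 kcal/mol, are about the same.

And the C3-C7 distance at the transition state: how does it go along with the barrier?

In this pair the lower barrier in electronic energy above the separated molecules at ωB97M-V/def2-TZVP//B3LYP-D3(BJ)/def2-SVP in the gas phase goes with the longer C3-C7 distance at the transition state.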